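`N#Cc1cccc(/[C:9]([CH:6]=[CH2:2])=[CH:8]/[CH:10]=[CH:11]\[CH3:4])c1`

A phenyl ring with a cyano group meta to the chain sits on C9, a vinyl group made of C6 and C2 sits on C9 as well, and a methyl group sits on C11: `N#Cc1cccc(/[C:9]([CH:6]=[CH2:2])=[CH:8]/[CH:10]=[CH:11]\[CH3:4])c1>>N#Cc1cccc([C:9](=[CH:6]/[CH3:2])/[CH:8]=[CH:10]\[CH:11]=[CH2:4])c1`. The step drawn here, read from left to right, is a [1,7]-sigmatropic hydrogen shift. The reactant `[CH2:2]=[CH:6]/[C:9](=[CH:8]\[CH:10]=[CH:11]/[CH3:4])c1cccc(C#N)c1` is an open-chain conjugated triene with a methyl group at one end of its carbon chain and a methylene group at the other. Read along the path of the migrating hydrogen, the chain runs C4, C11, C10, C8, C9, C6, C2, seven carbon atoms in all. C4 is the methyl carbon: it bears three hydrogen atoms, H4 among them, and its one carbon neighbour is C11. C2 bears two hydrogen atoms, and its one carbon neighbour is C6. C11, C10, C8 and C6 each bear one hydrogen atom. C9 bears none: its three neighbours are C8, C6 and a carbon of the phenyl ring. In the reactant, C11-C10, C8-C9 and C6-C2 are the double bonds, and C10-C8 and C9-C6 are the single bonds that link them. H4 passes from one end of the chain to the other: the H4-C4 bond breaks and the H4-C2 bond forms. Every carbon-carbon bond of the chain changes its drawn order. C4-C11, C10-C8 and C9-C6 each rise to a double bond, and C11-C10, C8-C9 and C6-C2 each drop to a single bond. The phenyl ring and the cyano group keep their bonds as drawn. The product `[CH2:4]=[CH:11]/[CH:10]=[CH:8]\[C:9](=[CH:6]/[CH3:2])c1cccc(C#N)c1` is again a conjugated triene: C2 is now a methyl carbon on C6, and C4 is now a methylene end on C11. Counted from the reactant at its lowest located minimum: electronic energies, gas phase, geometries from B3LYP-D3(BJ)/def2-SVP throughout. The barrier of this step: 21.7 kcal/mol at B3LYP-D3(BJ)/def2-SVP; 23.8 kcal/mol at B3LYP-D3(BJ)/def2-TZVP; the move, +2.1 kcal/mol. Over 210 steps of the class, computed alike, that change has a median of +2.2 kcal/mol; its middle eight tenths run from +1.7 kcal/mol to +2.8 kcal/mol: this step lies inside that span. For a next step of this class computed alike: add the class's median to the barrier at B3LYP-D3(BJ)/def2-SVP and allow for 0.6 kcal/mol: in eight of ten or more of these steps the sum lay that near the barrier at B3LYP-D3(BJ)/def2-TZVP. For this step the sum is 23.9 kcal/mol and the barrier at B3LYP-D3(BJ)/def2-TZVP 23.8 kcal/mol: 0.1 kcal/mol apart, within the allowance; with nothing added the two barriers lie 2.1 kcal/mol apart; this step is itself among the 210 steps counted.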